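At the reactant end of the path lies the left-hand structure of `C[C@@H:9]1[O:5][CH:2]=[C:4]1C1OCCO1>>C/[CH:9]=[C:4](\C1OCCO1)[CH:2]=[O:5]`. Its four-membered ring holds one oxygen and three carbons, and a second ring, a five-membered acetal with two oxygens, is attached as a substituent. Reading round the small ring, O5 is bonded to C2 and to C9, C2 carries a double bond to C4, and C4 closes the ring through a single bond to C9. C9 bears the methyl group, while C4 bears the acetal substituent. As drawn, from left to right, this step is a four-electron ring opening of a 2H-oxete.

The right-hand structure has no small ring: O5 sits on C2 as an aldehyde oxygen, and C4 carries that aldehyde group, the acetal substituent and a double bond to C9. Setting the two drawings side by side, one bond breaks, O5-C9. O5-C2 rises to a double bond, C4-C9 rises to a double bond, and C2-C4 drops to a single bond. The four ring atoms stay linked as a chain, C9 to C4 to C2 to O5, and the ring opens at O5-C9.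

The drawings leave the energy and the course of these changes open. What follows is electronic energy at B3LYP-D3(BJ)/def2-SVP in the gas phase wherever nothing else is named, with each barrier counted from the minimum at the reactant end of the path. The bond orders are of Wiberg's kind, in the IAO basis and the charges are IAO charges.

How long is O5-C9 on the way up to the barrier, and what does the energy stand at there? 26% into the stretch of the path in which the bonds change, the electronic energy at B3LYP-D3(BJ)/def2-SVP in the gas phase stands at 18.3 kcal/mol above the minimum at the reactant end of the path; O5-C9 is 1.80 Å long (bond order 0.74). Where does the transition state lie? The transition state comes at 50% of the stretch of the path in which the bonds change, and judged by how far the bond changes have come, the transition state is central. How high is the barrier itself? The climb comes out as a barrier of 22.9 kcal/mol in electronic energy above the minimum at the reactant end of the path at B3LYP-D3(BJ)/def2-SVP in the gas phase. Beside it stands a barrier of 26.4 kcal/mol in electronic energy above the minimum at the reactant end of the path at ωB97M-V/def2-TZVP//B3LYP-D3(BJ)/def2-SVP in the gas phase. In how many stages does the path run? The path runs in one stage. At which point of the stretch has O5-C9 reached the middle of its change? O5-C9 is half changed at 53% of the stretch of the path in which the bonds change.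

On the product side of the transition state, O5-C9 remains the bond to read. 75% into the stretch of the path in which the bonds change, the electronic energy at B3LYP-D3(BJ)/def2-SVP in the gas phase stands at 17.7 kcal/mol above the minimum at the reactant end of the path; O5-C9 is 2.16 Å long (bond order 0.24). The point at 75% of that stretch is not the path's end: its energy stands 42.9 kcal/mol above the minimum at the product end of the path. The calculation gives a reaction energy in electronic energy between the minima at the two ends of the path at B3LYP-D3(BJ)/def2-SVP in the gas phase that comes to -25.2 kcal/mol.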